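What sits at the reacting atoms? The step as drawn is `C/[N+:5]([O-:1])=[CH:4]/C1CC1.FC(F)(F)[C:6]#[C:9]C(F)(F)F>>C[N:5]1[O:1][C:9](C(F)(F)F)=[C:6](C(F)(F)F)[C@@H:4]1C1CC1`.

The step drawn here, read from left to right, is a 1,3-dipolar cycloaddition of a nitrone to an alkyne.

Which atoms of the nitrone take part? Three in a row: O1, N5 and C4. O1 carries the formal negative charge and is bonded to nothing but N5. N5 carries the formal positive charge and a methyl group, and a double bond joins it to C4. C4 bears one hydrogen and a cyclopropyl group, attached through one of its ring carbons. That three-membered ring is drawn unchanged on both sides of the arrow.

Which atoms of the alkyne take part? C6 and C9, joined by a triple bond. Each bears one trifluoromethyl group and nothing else, so the two ends of the alkyne carry the same substituent.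

Which ends meet? The labels pair C4 with C6 and O1 with C9. Two bonds form: C4-C6 is a new bond, and O1-C9 is a new bond. In the same step C4-N5 drops to a single bond and C6-C9 drops to a double bond. N5-O1 is drawn as a single bond on both sides of the arrow.

What is new in the product? A five-membered ring of C4, C6, C9, O1 and N5, with no formal charges left. The two trifluoromethyl groups now stand on the double bond of that ring, and C4, bearing its hydrogen and the cyclopropyl group, is drawn with a defined configuration.

The geometries come from B3LYP-D3(BJ)/def2-SVP; the barriers, electronic energies in the gas phase, count from the complex of the two partners. At B3LYP-D3(BJ)/def2-SVP the saddle point lies 3.9 kcal/mol below the separated molecules and above the complex to which they first bind, 11.2 kcal/mol below them: the barriers here count from that complex. The depth of the complex is no sharp number here: in a double-zeta basis close partners borrow each other's basis functions, and that lowers both the complex and the transition state by a few kcal/mol against the separated molecules.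

From B3LYP-D3(BJ)/def2-SVP to ωB97M-V/def2-TZVP this step's barrier goes from 7.3 kcal/mol to 8.4 kcal/mol: by +1.1 kcal/mol. That move has a median of +2.4 kcal/mol in its class (230 steps computed alike) and runs from +0.8 kcal/mol to +3.4 kcal/mol in eight of ten: this step lies inside that span. A next step of this class computed alike: its barrier at B3LYP-D3(BJ)/def2-SVP plus the class's median, give or take 1.6 kcal/mol, is what to expect at ωB97M-V/def2-TZVP: it held in eight of ten or more of these steps. On this step itself 7.3 kcal/mol with the median added gives 9.7 kcal/mol, 1.3 kcal/mol from the 8.4 kcal/mol at ωB97M-V/def2-TZVP: within that allowance; without the median added the miss is 1.1 kcal/mol; this step is itself among the 230 steps counted.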